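Start with the groups on the reacting atoms, and keep this drawing in front of you: `C/[CH:4]=[CH:6]/[CH:3]=[CH:5]/Cl.N#C[C:8]#[CH:1]>>C[C@@H:4]1[CH:6]=[CH:3][C@H:5](Cl)[C:8](C#N)=[CH:1]1`. The step drawn here, read from left to right, is a Diels-Alder reaction with an alkyne as the dienophile.

What do you see on the diene `C/[CH:4]=[CH:6]/[CH:3]=[CH:5]/Cl`? Its four-carbon chain runs C4, C6, C3, C5. C4 bears a methyl group and one hydrogen, C5 bears a chlorine atom and one hydrogen, and the inner carbons C6 and C3 bear one hydrogen each. Both double bonds are drawn trans. The two ends of the diene therefore carry different groups. And the alkyne `[CH:1]#[C:8]C#N`? C8 bears the cyano group and C1 bears one hydrogen, so its two ends differ as well.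

Now, which bonds change? Two new bonds form. C4-C1 joins the methyl-bearing end of the diene to the hydrogen-bearing end of the alkyne, and C5-C8 joins the chlorine-bearing end to the cyano-bearing end. C6-C3, drawn as a single bond in the diene, rises to a double bond. C4-C6 and C3-C5 each drop to a single bond. C1-C8, drawn as a triple bond, becomes a double bond. At the saddle point the reacting atoms C4, C6, C3, C5, C8 and C1 form a ring of six atoms.

What do you have in `C[C@@H:4]1[CH:6]=[CH:3][C@H:5](Cl)[C:8](C#N)=[CH:1]1`? A new six-membered carbon ring. C4 now bears the methyl group and C5 the chlorine atom, each as a stereocentre of the ring, while C8 holds the cyano group on a ring double bond and C1 its hydrogen.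

Barriers from the separated molecules, in electronic energy, in the gas phase, on geometries optimised at B3LYP-D3(BJ)/def2-SVP. At M06-2X/def2-TZVP this step's barrier is 19.6 kcal/mol, at ωB97M-V/def2-TZVP 20.3 kcal/mol: a move by +0.7 kcal/mol. The 78 steps of its class computed alike show +0.1 kcal/mol in the median for that change, eight of ten between -0.5 kcal/mol and +0.7 kcal/mol: this step lies at the upper edge of that span. A small median move, +0.1 kcal/mol: on a next step of this class computed alike allow for 0.6 kcal/mol around the barrier at M06-2X/def2-TZVP with the median added: so near the sum came to the barrier at ωB97M-V/def2-TZVP in eight of ten or more of these steps. This step's own sum, 19.7 kcal/mol, misses its barrier at ωB97M-V/def2-TZVP by 0.6 kcal/mol: within the allowance.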